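In the reactant `FC(F)(F)[C:8]([O:2][CH2:4][C:5](Cl)=[CH2:9])=[NH:7]`, C8 bears a trifluoromethyl group, a double bond to N7 and a single bond to O2. N7 bears one hydrogen atom. O2 links C8 to C4, a methylene carbon, and C4 is bonded to C5. C5 bears a chlorine atom and a double bond to C9, a terminal methylene carbon. The product is `FC(F)(F)[C:8](=[O:2])[NH:7][CH2:9][C:5](Cl)=[CH2:4]`. As drawn, from left to right, this step is a [3,3]-sigmatropic rearrangement of an allylic imidate to an amide (the Overman type).

The six atoms N7, C8, O2, C4, C5 and C9 make up an open chain in the reactant, with N7 and C9 at its two ends. The O2-C4 single bond stands at the centre of that chain, with the N7-C8 double bond on one side and the C5-C9 double bond on the other. The trifluoromethyl group and the chlorine atom lie outside the chain, on C8 and C5 respectively, and neither drawn structure contains a ring. N7-C9 forms between the two ends of the chain, and O2-C4 breaks. C8-O2 rises to a double bond, and so does C4-C5. N7-C8 drops to a single bond, as does C5-C9. At the saddle point the six reacting atoms form a ring with a chair shape. In the product, C8 bears a carbonyl oxygen, O2, along with the trifluoromethyl group. N7 now bears C8, C9 and its hydrogen atom. C9 is a methylene carbon on nitrogen, and C4 is now the terminal methylene carbon, double-bonded to the chlorine-bearing C5.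

Gas phase, electronic energies, barriers from the reactant at its lowest located minimum; the geometries come from B3LYP-D3(BJ)/def2-SVP. Between B3LYP-D3(BJ)/def2-SVP and ωB97M-V/def2-TZVP this step's barrier moves by +4.2 kcal/mol: from 35.0 kcal/mol to 39.2 kcal/mol. That move has a median of +5.4 kcal/mol in its class (85 steps computed alike) and runs from +4.3 kcal/mol to +6.4 kcal/mol in eight of ten: this step lies under the lower end of that span. The barrier at B3LYP-D3(BJ)/def2-SVP with the class's median added came within 1.1 kcal/mol of the barrier at ωB97M-V/def2-TZVP in eight of ten or more of these steps: allow for as much on a next step of the class. This step's own sum, 40.4 kcal/mol, misses its barrier at ωB97M-V/def2-TZVP by 1.2 kcal/mol: more than the allowance; with nothing added the two barriers lie 4.2 kcal/mol apart; this step is itself among the 85 steps counted.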